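How high is the barrier of `Fc1ccc([C:7]#[N+:5][CH2-:1])cc1.FC[C:3]#[CH:4]>>FC[C:3]1=[CH:4][C:7](c2ccc(F)cc2)=[N:5][CH2:1]1`, and how far does that number differ from level to level?

Let us start with the bonds. Two new bonds have to be made, C7-C4 and C1-C3, and no bond has to break. Look at where the labels sit. C7 is the carbon that carries the fluorophenyl ring, and C1 is the methylene end bonded to N5. In the other molecule, C4 is the terminal alkyne carbon, and C3 is the carbon that carries the fluoromethyl group. C4-C3 is drawn triple in the alkyne and double in the product, and C7-N5 likewise goes from triple to double. The product ring as drawn has five atoms: C1, C3, C4, C7 and N5.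

The step drawn here, read from left to right, is a 1,3-dipolar cycloaddition of a nitrile ylide to an alkyne.

Now to the energy. The saddle point and the minima on both sides were optimised at B3LYP-D3(BJ)/def2-SVP. Every other level is a single point on those geometries. Two questions are open. What does going to another level do to the barrier? And what barrier stands at each level? Unless something else is named, barriers are counted from the separated molecules and given in electronic energy, in the gas phase, at B3LYP-D3(BJ)/def2-SVP.

Begin with B3LYP-D3(BJ)/def2-TZVP, which puts another basis set on the same functional. Set against B3LYP-D3(BJ)/def2-SVP, B3LYP-D3(BJ)/def2-TZVP//B3LYP-D3(BJ)/def2-SVP raises the barrier, counted from the separated molecules, by 1.4 kcal/mol; both barriers are in electronic energy in the gas phase. Then take M06-2X/6-311+G(d,p), which has both another functional and another basis set. Set against B3LYP-D3(BJ)/def2-SVP, M06-2X/6-311+G(d,p)//B3LYP-D3(BJ)/def2-SVP raises the barrier, counted from the separated molecules, by 2.6 kcal/mol; both barriers are in electronic energy in the gas phase.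

Now the barriers themselves, in the same order of levels. With the saddle point and the minima on both sides kept as optimised at B3LYP-D3(BJ)/def2-SVP, the barrier in electronic energy above the separated molecules in the gas phase comes to 2.9 kcal/mol at B3LYP-D3(BJ)/def2-SVP, 4.3 kcal/mol at B3LYP-D3(BJ)/def2-TZVP and 5.5 kcal/mol at M06-2X/6-311+G(d,p).

What about the energy between the two ends of the step? The step comes out with a -96.0 kcal/mol reaction energy at B3LYP-D3(BJ)/def2-SVP in the gas phase, in electronic energy, between the separate, relaxed molecules of the two sides. Next comes a -89.8 kcal/mol reaction energy at B3LYP-D3(BJ)/def2-TZVP//B3LYP-D3(BJ)/def2-SVP in the gas phase, in electronic energy, between the separate, relaxed molecules of the two sides. Then comes a -95.6 kcal/mol reaction energy at M06-2X/6-311+G(d,p)//B3LYP-D3(BJ)/def2-SVP in the gas phase, in electronic energy, between the separate, relaxed molecules of the two sides.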